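`Cl[C:9]#[N+:6][O-:1].CO/[CH:3]=[CH:4]\C`

Let us start with the bonds. C9-C4 forms and O1-C3 forms; those are the two new bonds. On the board we have `Cl[C:9]#[N+:6][O-:1]` and `CO/[CH:3]=[CH:4]\C`, and the whole step is `Cl[C:9]#[N+:6][O-:1].CO/[CH:3]=[CH:4]\C>>CO[C@@H:3]1[O:1][N:6]=[C:9](Cl)[C@@H:4]1C`.

In the chlorine-bearing partner, C9 carries the chlorine and is triply bonded to N6, which holds the formal positive charge; O1 on the other side of N6 holds the negative one. In the other partner, C3 carries the methoxy group, C4 carries the methyl group, and the two carbons are joined by a double bond. As drawn, C9-N6 drops to a double bond, and C4-C3 drops to a single bond. The product `CO[C@@H:3]1[O:1][N:6]=[C:9](Cl)[C@@H:4]1C` is a five-membered ring, with both formal charges gone.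

At the saddle point the reacting atoms form a ring of five atoms: O1, N6, C9, C4 and C3. We locate that saddle point, and the minima on both sides of it, at B3LYP-D3(BJ)/def2-SVP in the gas phase.

How high is the barrier there? What does each of the remaining levels make of the same step? Before any energy goes on the board we fix our convention: unless something else is named, an energy here is an electronic energy at B3LYP-D3(BJ)/def2-SVP in the gas phase, and a barrier is counted from the separated molecules.

For the climb, we write down a 0.5 kcal/mol barrier in electronic energy above the separated molecules at B3LYP-D3(BJ)/def2-SVP in the gas phase. Beside it, for the step as a whole, goes a -59.1 kcal/mol reaction energy in electronic energy between the separate, relaxed molecules of the two sides at B3LYP-D3(BJ)/def2-SVP in the gas phase.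

Now we take the remaining names one after another. Next on the board is a 9.0 kcal/mol barrier in electronic energy above the separated molecules at M06-2X/def2-TZVP//B3LYP-D3(BJ)/def2-SVP in the gas phase. As for the shift, set against B3LYP-D3(BJ)/def2-SVP, M06-2X/def2-TZVP//B3LYP-D3(BJ)/def2-SVP raises the barrier, counted from the separated molecules, by 8.5 kcal/mol, both in electronic energy in the gas phase. For the two sides of the step we note a -62.6 kcal/mol reaction energy in electronic energy between the separate, relaxed molecules of the two sides at M06-2X/def2-TZVP//B3LYP-D3(BJ)/def2-SVP in the gas phase.

We stay with that basis set and change the method. The calculation returns a 4.1 kcal/mol barrier in electronic energy above the separated molecules at PBE0-D3(BJ)/def2-TZVP//B3LYP-D3(BJ)/def2-SVP in the gas phase. Here, set against B3LYP-D3(BJ)/def2-SVP, PBE0-D3(BJ)/def2-TZVP//B3LYP-D3(BJ)/def2-SVP raises the barrier, counted from the separated molecules, by 3.6 kcal/mol, both in electronic energy in the gas phase. Alongside stands a -62.4 kcal/mol reaction energy in electronic energy between the separate, relaxed molecules of the two sides at PBE0-D3(BJ)/def2-TZVP//B3LYP-D3(BJ)/def2-SVP in the gas phase.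

One name is left on our list. We obtain a 5.2 kcal/mol barrier in electronic energy above the separated molecules at ωB97X-D/def2-SVP//B3LYP-D3(BJ)/def2-SVP in the gas phase. The matching entry for the whole step is a -65.4 kcal/mol reaction energy in electronic energy between the separate, relaxed molecules of the two sides at ωB97X-D/def2-SVP//B3LYP-D3(BJ)/def2-SVP in the gas phase. And for the shift, set against B3LYP-D3(BJ)/def2-SVP, ωB97X-D/def2-SVP//B3LYP-D3(BJ)/def2-SVP raises the barrier, counted from the separated molecules, by 4.7 kcal/mol, both in electronic energy in the gas phase.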